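In `Clc1cccc([C:2]#[N+:9][O-:4])c1` the carbon C2 carries the chlorophenyl ring and is joined through N9 to the oxide oxygen O4. In `CC/[CH:1]=[CH:6]/C=O` the alkene carbon C1 bears the ethyl group, and its neighbour C6 bears the aldehyde group. Two bonds must be made to reach `CC[C@H:1]1[O:4][N:9]=[C:2](c2cccc(Cl)c2)[C@@H:6]1C=O`. C2-C6 forms and O4-C1 forms, and the drawn product holds a ring of five atoms. The triple bond C2-N9 drops to a double bond. The double bond C6-C1 drops to a single bond.

The forecaster reasoned that two sigma bonds would replace two pi bonds, so the reaction energy should be strongly negative. It reasoned that the new ring would cost little to close. For the barrier, the forecaster thought that the aryl ring on C2 would slightly damp the reactivity of the dipole. The forecaster argued that the aldehyde would help by lowering the empty orbital of the alkene, but that it should also add some distortion cost. The ethyl group on C1 was expected to add a small penalty.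

A convention comes before any value: energies are given in electronic energy at ωB97M-V/def2-TZVP//B3LYP-D3(BJ)/def2-SVP in the gas phase, unless something else is named, and a barrier is counted from the separated molecules. At the saddle point, where the reacting atoms form a ring of five atoms, the calculation finds a barrier of 10.7 kcal/mol in electronic energy above the separated molecules at ωB97M-V/def2-TZVP//B3LYP-D3(BJ)/def2-SVP in the gas phase. On the height of this saddle point, the blind forecast of 13.5 kcal/mol for the barrier in electronic energy above the separated molecules at ωB97M-V/def2-TZVP//B3LYP-D3(BJ)/def2-SVP in the gas phase was 2.8 kcal/mol too high. The product side lies at a -47.0 kcal/mol reaction energy in electronic energy between the separate, relaxed molecules of the two sides at ωB97M-V/def2-TZVP//B3LYP-D3(BJ)/def2-SVP in the gas phase. The blind forecast of -42.0 kcal/mol for the reaction energy in electronic energy between the separate, relaxed molecules of the two sides at ωB97M-V/def2-TZVP//B3LYP-D3(BJ)/def2-SVP in the gas phase was 5.0 kcal/mol too high.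

The same saddle point can be quoted in other kinds of energy. Going from electronic energy to electronic energy with zero-point energy at B3LYP-D3(BJ)/def2-SVP in the gas phase moves the barrier, counted from the separated molecules, by 0.7 kcal/mol, which counts as about the same. Going from electronic energy to enthalpy at B3LYP-D3(BJ)/def2-SVP in the gas phase moves the barrier, counted from the separated molecules, by 0.3 kcal/mol, which counts as about the same. The free energy of activation is the difference in free energy between the saddle point and the chosen zero, thermal and entropic terms included. In that kind of energy, going from electronic energy to free energy (harmonic, 1 atm) at B3LYP-D3(BJ)/def2-SVP in the gas phase raises the barrier, counted from the separated molecules, by 14.0 kcal/mol. With the other treatment of the low modes, going from electronic energy to free energy (low modes after Grimme, 1 atm) at B3LYP-D3(BJ)/def2-SVP in the gas phase raises the barrier, counted from the separated molecules, by 14.9 kcal/mol. Changing the standard state leaves a barrier of 22.8 kcal/mol in free energy (harmonic, 1 M) above the separated molecules at ωB97M-V/def2-TZVP//B3LYP-D3(BJ)/def2-SVP in the gas phase.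

The level of theory is the remaining variable: keeping the structures of the saddle point and of the minima on both sides as B3LYP-D3(BJ)/def2-SVP gave them, the barrier in electronic energy above the separated molecules in the gas phase is 5.6 kcal/mol at B3LYP-D3(BJ)/def2-SVP, 11.8 kcal/mol at M06-2X/6-311+G(d,p), 14.2 kcal/mol at M06-2X/def2-TZVP, 11.9 kcal/mol at ωB97X-D/6-311+G(d,p) and 10.7 kcal/mol at ωB97M-V/def2-TZVP.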